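`COC(=O)[C:1]1([C:5](=O)[N:4]=[N+:9]=[N-:6])CCCC1>>COC(=O)[C:1]1([N:4]=[C:5]=O)CCCC1.[N:9]#[N:6]`

`CCC(=O)[C:1]1([C:5](=O)[N:4]=[N+:9]=[N-:6])CCCC1>>CCC(=O)[C:1]1([N:4]=[C:5]=O)CCCC1.[N:9]#[N:6]`

Taken from left to right as drawn, each of the two reactions is a Curtius rearrangement.

The single change between the two structures lies in the group on C1: the methoxycarbonyl member carries a methoxycarbonyl group there, the propanoyl member a propanoyl group. On the left-hand side of each reaction stands one molecule, a five-membered carbon ring whose C1 bears that group and the carbonyl carbon C5. C5 is bonded to the azide chain N4, N9, N6. On the right-hand side stand two molecules, an isocyanate and dinitrogen. In the isocyanate, C1 bears the group and N4, and N4 is joined to C5. Dinitrogen consists of N9 and N6. The bond changes are the same in both members. The C1-N4 bond forms, and it is new on the right-hand side. C1-C5 is lost. N4-N9 is lost as well, and N9 and N6 leave as a molecule of their own. C5-N4, drawn single on the left-hand side, rises to a double bond. N9-N6, drawn double on the left-hand side, rises to a triple bond. On each side the varied group stands directly on C1, an atom whose bonds change, and it is attached there through its own carbonyl carbon.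

Structures are not part of the comparison: reactants and products are those of B3LYP-D3(BJ)/def2-SVP, and so are the harmonic frequencies; neither the level nor the medium changes: each number is a reaction energy at B3LYP-D3(BJ)/def2-SVP in the gas phase; for both members the reaction energy is taken between the separate, relaxed molecules of the two sides, right-hand side less left-hand side; lower means more negative or less positive, and a lower member is named only where the two differ by more than 1.0 kcal/mol; the conditions behind a free energy are an ideal gas at 1 atm for each molecule, and 298.15 K; two product molecules have more free motion than the one reactant had, and only the free energy counts that gain of entropy. In electronic energy the methoxycarbonyl member shows a reaction energy of -44.6 kcal/mol, the propanoyl member one of -45.4 kcal/mol; neither is named as the lower, since 0.8 kcal/mol is too close to call. Taken in free energy, the reaction energy is -56.9 kcal/mol in the methoxycarbonyl member's case and -58.2 kcal/mol in the propanoyl member's; the two differ by 1.3 kcal/mol, with the propanoyl member the lower. The propanoyl member's reaction energy less the methoxycarbonyl member's equals the energy of an exchange on paper, in which the propanoyl member's reaction runs forwards and the methoxycarbonyl member's backwards. The step from electronic energy to free energy changes the reaction energy of the methoxycarbonyl member by -12.3 kcal/mol and that of the propanoyl member by -12.8 kcal/mol; the difference reads -0.8 kcal/mol in electronic energy and -1.3 kcal/mol in free energy and so changes by 0.5 kcal/mol. Within the class (297 counted pairs from 203 reactions), 0.4 kcal/mol is the median size of a difference's change, 12.7 kcal/mol that of a reaction energy's shift; in eight pairs out of ten the change is 0.8 kcal/mol or less; a lower member is named in electronic energy in 148 pairs; in free energy that member stays lower in 126, gives way in none, and the call is too close in 22; the pairs counted for the class include this pair. For a pair of the class that was not counted, estimate the difference in free energy by the one in electronic energy; eight times out of ten the two lie within 0.8 kcal/mol; in 126 of the 148 ranked pairs the lower member stays the same; single reaction energies are shifted at least twice as much, 12.7 kcal/mol against 0.4 kcal/mol in the median; the accuracy of the harmonic treatment is not what these counts test. In this pair the difference changes by 0.5 kcal/mol, within the rule's 0.8 kcal/mol; no ranking can be given in electronic energy; in free energy the propanoyl member is the lower.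

How often such an estimate holds was counted on some computed cases of the class; for further cases it may hold less often.

On the same geometries the more reliable ωB97M-V/def2-TZVP gives electronic reaction energies of -54.4 kcal/mol for the methoxycarbonyl member and -55.0 kcal/mol for the propanoyl member.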